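Which number should I quote as the barrier for this reaction?

Let us begin with the drawing: `CCC(=O)c1cc[c:2](-[c:1]2[n:8][o:6][c:3](=O)[o:9]2)cn1>>CCC(=O)c1cc[c:2]([N:8]=[C:1]=[O:9])cn1.O=[C:3]=[O:6]`. Here C2, a carbon of a pyridine ring that also carries a propanoyl group, is bonded to C1 of a five-membered ring. In that ring C1 holds N8 and O9, N8 holds O6, and C3 lies between O6 and O9 with a carbonyl oxygen of its own.

The step drawn here, read from left to right, is a loss of carbon dioxide from a dioxazolone to an isocyanate (the Lossen type).

Reading the two sides against each other, C2-N8 forms, while C2-C1, N8-O6 and C3-O9 break. C1-O9 and O6-C3 each rise to a double bond.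

The forecaster pictured one concerted fragmentation. It reasoned that stretching the nitrogen-oxygen bond and a ring carbon-oxygen bond would be the main cost while the pyridyl group was still unbonded to nitrogen. It thought that the weak nitrogen-oxygen bond and the stable leaving molecule should keep the climb in check. It argued that the electron-poor pyridine ring should raise the barrier a little and that moving several bonds at once should raise it further. For the reaction energy the forecaster expected the release of carbon dioxide and the two strong double bonds of the isocyanate to outweigh the loss of a ring held by one weak nitrogen-oxygen bond.

For the numbers, what follows is electronic energy at ωB97M-V/def2-TZVP on geometries from B3LYP-D3(BJ)/def2-SVP in the gas phase wherever nothing else is named, with each barrier counted from the reactant at its lowest located minimum. The calculation arrives at a 44.6 kcal/mol barrier in electronic energy above the reactant at its lowest located minimum at ωB97M-V/def2-TZVP//B3LYP-D3(BJ)/def2-SVP in the gas phase. The blind forecast of 37.0 kcal/mol for the barrier in electronic energy above the reactant at its lowest located minimum at ωB97M-V/def2-TZVP//B3LYP-D3(BJ)/def2-SVP in the gas phase was 7.6 kcal/mol too low.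

That bare figure is one of several for the same saddle point, so let us go through the kinds of energy in turn. Zero-point energy enters with a 41.3 kcal/mol barrier in electronic energy with zero-point energy above the reactant at its lowest located minimum at ωB97M-V/def2-TZVP//B3LYP-D3(BJ)/def2-SVP in the gas phase. Enthalpy gives a 42.1 kcal/mol barrier in enthalpy above the reactant at its lowest located minimum at ωB97M-V/def2-TZVP//B3LYP-D3(BJ)/def2-SVP in the gas phase. Free energy comes to a 40.1 kcal/mol barrier in free energy (harmonic, 1 atm) above the reactant at its lowest located minimum at ωB97M-V/def2-TZVP//B3LYP-D3(BJ)/def2-SVP in the gas phase. A separate handling of the low modes yields a 40.5 kcal/mol barrier in free energy (low modes after Grimme, 1 atm) above the reactant at its lowest located minimum at ωB97M-V/def2-TZVP//B3LYP-D3(BJ)/def2-SVP in the gas phase.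

A standard state names the condition at which every species is taken to stand when a free energy is quoted, and for dissolved molecules that condition is a fixed concentration. On that footing the harmonic treatment gives a 40.1 kcal/mol barrier in free energy (harmonic, 1 M) above the reactant at its lowest located minimum at ωB97M-V/def2-TZVP//B3LYP-D3(BJ)/def2-SVP in the gas phase. The low-mode treatment gives a 40.5 kcal/mol barrier in free energy (low modes after Grimme, 1 M) above the reactant at its lowest located minimum at ωB97M-V/def2-TZVP//B3LYP-D3(BJ)/def2-SVP in the gas phase.

One choice remains, the zero of the count. The minimum at the reactant end of the path is a starting point of its own. Counting from there, the calculation has a 44.4 kcal/mol barrier in electronic energy above the minimum at the reactant end of the path at ωB97M-V/def2-TZVP//B3LYP-D3(BJ)/def2-SVP in the gas phase.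

Now to where the step leads. The path closes with a -42.4 kcal/mol reaction energy in electronic energy between the minima at the two ends of the path at ωB97M-V/def2-TZVP//B3LYP-D3(BJ)/def2-SVP in the gas phase. A second figure is a -47.8 kcal/mol reaction energy in electronic energy between the minima at the two ends of the path at B3LYP-D3(BJ)/def2-SVP in the gas phase. The separated molecules show a -39.6 kcal/mol reaction energy in electronic energy between the separate, relaxed molecules of the two sides at ωB97M-V/def2-TZVP//B3LYP-D3(BJ)/def2-SVP in the gas phase. The blind forecast of -68.0 kcal/mol for the reaction energy in electronic energy between the separate, relaxed molecules of the two sides at ωB97M-V/def2-TZVP//B3LYP-D3(BJ)/def2-SVP in the gas phase was 28.4 kcal/mol too low.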